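Reading `C[Si](C)(C)O[C:1]([CH:7]=[CH2:5])=[CH2:8].[CH2:9]=[S:4]>>C[Si](C)(C)O[C:1]1=[CH:7][CH2:5][S:4][CH2:9][CH2:8]1` from the left, the one substituent on the diene is a trimethylsilyloxy group on C1, and C1 stands beside C8, one of the two reacting ends; the other end, C5, lies two bonds from C1 by way of C7, which carries one hydrogen.

As drawn, from left to right, this step is a hetero-Diels-Alder reaction of a diene with a thiocarbonyl compound.

On the left, the diene has two carbon-carbon double bonds, C1 to C8 and C7 to C5, joined through the single bond C1-C7, and its two ends, C5 and C8, are methylene carbons with hydrogen alone on them. Its partner is thioformaldehyde: C9, a methylene carbon, is double-bonded to S4, and neither atom carries a substituent. On the right stands one molecule, a six-membered ring of five carbons and one sulfur, with the trimethylsilyloxy group on one of the two carbons of its ring double bond. Two bonds are new: C8-C9 forms between one end of the diene and the carbon of the partner, and C5-S4 forms between the other end and the sulfur. No atom leaves its partner. C8-C1, C7-C5 and C9-S4 each drop to a single bond, and C1-C7 rises to a double bond.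

By reaction energy is meant the difference between the separate, relaxed molecules of the two sides; the geometries come from B3LYP-D3(BJ)/def2-SVP and stay the same at both levels; all energies are electronic energies in the gas phase. For this step the calculation gives a reaction energy of -47.2 kcal/mol at M06-2X/def2-TZVP and of -48.2 kcal/mol at ωB97M-V/def2-TZVP, a shift of -1.0 kcal/mol. Over 160 counted steps of this class, shifts run from -4.3 kcal/mol to -1.4 kcal/mol in eight cases of ten, with a median of -2.8 kcal/mol; not among those counted, this step lies over that span. On a further step of the class, take 2.8 kcal/mol off the value at M06-2X/def2-TZVP, and the result estimates that step's reaction energy at ωB97M-V/def2-TZVP, allowing 1.5 kcal/mol, as far as that span reaches from the median; such a margin covers the move from one level to the other and says nothing of the error left at the second; the margin, 1.5 kcal/mol, is more than half of the median's 2.8 kcal/mol: the rule tells which way the reaction energy shifts rather than by how much. This step by the rule: -47.2 kcal/mol less 2.8 kcal/mol comes to -50.0 kcal/mol; the calculation at ωB97M-V/def2-TZVP has -48.2 kcal/mol; the two values lie 1.8 kcal/mol apart, outside the margin; the rule aside, only 1.0 kcal/mol separates the value at M06-2X/def2-TZVP from the value at ωB97M-V/def2-TZVP: the estimate lies further off than that.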